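Start with the drawing: `c1ccc([N-:8][N+:6]#[CH:4])cc1.C[C:7]#[CH:5]>>C[c:7]1[cH:4][n:6][n:8](-c2ccccc2)[cH:5]1`. What sits on the reacting atoms? N8 carries a phenyl ring and is bonded to N6, which leads on to C4. C4 bears one hydrogen. In the other partner, C7 carries a methyl group and C5 carries a hydrogen. Two bonds form, C4-C7 and N8-C5, so a ring of five atoms closes, with the methyl group on C7 and the phenyl ring on N8.

As drawn, from left to right, this step is a 1,3-dipolar cycloaddition of a nitrile imine to an alkyne.

What height would you expect from the structures? The forecaster reasoned from these structures alone that C4 should bond more readily to the terminal carbon C5. It thought the methyl group on C7 would weaken the orbital matching at the new bond. It reasoned that this orientation should cost some extra energy. It argued that the phenyl ring on N8 should spread the negative charge of the dipole and make the dipole slightly less reactive.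

And the energy of the whole step? The forecaster reasoned that pi bonds would be traded for two sigma bonds and a new ring. It judged this dipole to be among the least stable common ones. It expected a very large drop, with part of it offset by the lost conjugation of the phenyl ring with the dipole.

Now the calculation. The level is ωB97M-V/def2-TZVP//B3LYP-D3(BJ)/def2-SVP in the gas phase, the energies are given in electronic energy and a barrier is counted from the separated molecules, unless something else is named. How high is the saddle point? The calculation puts it at a 10.7 kcal/mol barrier above the separated molecules, in electronic energy at ωB97M-V/def2-TZVP//B3LYP-D3(BJ)/def2-SVP in the gas phase. As for the climb, the blind forecast of 13.0 kcal/mol for the barrier in electronic energy above the separated molecules at ωB97M-V/def2-TZVP//B3LYP-D3(BJ)/def2-SVP in the gas phase turned out 2.3 kcal/mol too high. At the transition state the reacting atoms form a ring of five atoms.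

Is that the only way to quote this barrier? Zero-point energy is the vibrational energy that a molecule keeps even in its lowest state. Next in line comes an 11.5 kcal/mol barrier above the separated molecules, in electronic energy with zero-point energy at ωB97M-V/def2-TZVP//B3LYP-D3(BJ)/def2-SVP in the gas phase. Enthalpy is the next kind, with an 11.2 kcal/mol barrier above the separated molecules, in enthalpy at ωB97M-V/def2-TZVP//B3LYP-D3(BJ)/def2-SVP in the gas phase. And free energy? Here you meet a 21.9 kcal/mol barrier above the separated molecules, in free energy (harmonic, 1 atm) at ωB97M-V/def2-TZVP//B3LYP-D3(BJ)/def2-SVP in the gas phase. The treatment of the low modes brings a 22.8 kcal/mol barrier above the separated molecules, in free energy (low modes after Grimme, 1 atm) at ωB97M-V/def2-TZVP//B3LYP-D3(BJ)/def2-SVP in the gas phase. The other standard state brings a 20.0 kcal/mol barrier above the separated molecules, in free energy (harmonic, 1 M) at ωB97M-V/def2-TZVP//B3LYP-D3(BJ)/def2-SVP in the gas phase, and then a 20.9 kcal/mol barrier above the separated molecules, in free energy (low modes after Grimme, 1 M) at ωB97M-V/def2-TZVP//B3LYP-D3(BJ)/def2-SVP in the gas phase.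

From where do you count? So far you have counted from the separated molecules. The complex of the two partners is the second zero, and from it you get a 14.1 kcal/mol barrier above the complex of the two partners, in electronic energy at ωB97M-V/def2-TZVP//B3LYP-D3(BJ)/def2-SVP in the gas phase. There you also find a 16.8 kcal/mol barrier above the complex of the two partners, in free energy (harmonic, 1 atm) at ωB97M-V/def2-TZVP//B3LYP-D3(BJ)/def2-SVP in the gas phase. Next to it stands a 15.7 kcal/mol barrier above the complex of the two partners, in free energy (low modes after Grimme, 1 atm) at ωB97M-V/def2-TZVP//B3LYP-D3(BJ)/def2-SVP in the gas phase.

Where does the step lead? The step has a -104.3 kcal/mol reaction energy between the minima at the two ends of the path, in electronic energy at ωB97M-V/def2-TZVP//B3LYP-D3(BJ)/def2-SVP in the gas phase. The calculation also holds a -101.3 kcal/mol reaction energy between the minima at the two ends of the path, in electronic energy at B3LYP-D3(BJ)/def2-SVP in the gas phase. The two sides show a -107.8 kcal/mol reaction energy between the separate, relaxed molecules of the two sides, in electronic energy at ωB97M-V/def2-TZVP//B3LYP-D3(BJ)/def2-SVP in the gas phase. The blind forecast of -80.0 kcal/mol for the reaction energy in electronic energy between the separate, relaxed molecules of the two sides at ωB97M-V/def2-TZVP//B3LYP-D3(BJ)/def2-SVP in the gas phase turned out 27.8 kcal/mol too high.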